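`N#C[C@@H]1C[C@@H:1]1[OH:7]`

Four atoms, C1, O7, H7 and H1, make up the ring at the saddle point of this step, drawn as `N#C[C@@H]1C[C@@H:1]1[OH:7]>>[H][H].N#C[C@@H]1C[C:1]1=[O:7]`. The steps of one class all share one pattern of changing bonds between the same elements; in this step a hydrogen-hydrogen bond forms, a carbon-hydrogen bond breaks, a hydrogen-oxygen bond breaks and a carbon-oxygen single bond becomes a double bond; the members are steps that start from one molecule, taken from two public data sets and computed anew. Of a structure only the changing bonds, and which of them have an atom in common, decide on membership; 9 non-hydrogen atoms is the largest member's size.

The reactant `N#C[C@@H]1C[C@@H:1]1[OH:7]` is a cyclopropanol that carries a cyano group. Its three-membered carbon ring consists of C1, a methylene carbon and a methine carbon, and the cyano group stands on the methine carbon. C1 is bonded to both of these ring carbons, to H1 and to O7, which makes it a stereocentre with four different groups; the methine carbon is drawn as a stereocentre as well. O7 is the oxygen of the hydroxyl group and bears H7. The two reacting hydrogens sit on neighbouring atoms, H1 on carbon and H7 on oxygen, and C1-O7 is the bond between those two atoms. C1-H1 breaks, O7-H7 breaks, and the new bond H7-H1 forms, giving molecular hydrogen, `[H][H]`. C1-O7 rises to a double bond. The second product, `N#C[C@@H]1C[C:1]1=[O:7]`, is a cyclopropanone with the cyano group on the carbon next to the new carbonyl group: C1 bears no hydrogen and is no longer a stereocentre, and O7 is bonded to C1 alone.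

Measured from the minimum at the reactant end of the path, the two barriers share one level, B3LYP-D3(BJ)/def2-SVP, which also gave geometries and harmonic frequencies; the gas counts as ideal, 1 atm, 298.15 K; in this class one molecule passes through the saddle point. Three terms lead from the electronic barrier to the free energy of activation: zero-point energy, thermal enthalpy, and minus the temperature times the entropy, each as a change. In free energy the barrier of this step reads 91.8 kcal/mol, in electronic energy 98.2 kcal/mol: they differ by the correction, -6.4 kcal/mol. 102 steps counted for the class: a median correction of -5.9 kcal/mol, four in five between -6.9 kcal/mol and -5.4 kcal/mol; this step's correction lies inside that range. Taking 5.9 kcal/mol off the electronic barrier of each of these steps gave the one in free energy to within 1.0 kcal/mol in at least four cases in five: the margin to keep. 98.2 kcal/mol less 5.9 kcal/mol leaves 92.3 kcal/mol; computed: 91.8 kcal/mol; the gap, 0.5 kcal/mol, lies inside the margin.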